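`C/[N+:4]([CH2-:3])=[CH:6]\[C:5](C)=O.C/[CH:2]=[CH:7]/OC(F)(F)F`

Two bonds have to be made, C6-C7 and C3-C2, and no pair of bonded atoms is parted: `C/[N+:4]([CH2-:3])=[CH:6]\[C:5](C)=O.C/[CH:2]=[CH:7]/OC(F)(F)F>>C[N:4]1[CH2:3][C@H:2](C)[C@@H:7](OC(F)(F)F)[C@@H:6]1[C:5](C)=O`. The step drawn here, read from left to right, is a 1,3-dipolar cycloaddition of an azomethine ylide to an alkene.

One partner, `[CH2-:3]/[N+:4](C)=[CH:6]/[C:5](C)=O`, carries its formal positive charge on N4 and its formal negative charge on C3, a methylene end. N4 also bears a methyl group and is double-bonded to C6. C6 holds one hydrogen and the acetyl group, whose carbonyl carbon is C5. The other partner, `C/[CH:2]=[CH:7]/OC(F)(F)F`, is an alkene: C2 bears a methyl group, C7 bears the trifluoromethoxy group, and the two groups stand trans as drawn.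

The step joins C6 to C7 and C3 to C2, so a ring closes through N4. C7-C2 and N4-C6 each drop to a single bond. The product, `C[C:5](=O)[C@H:6]1[C@H:7](OC(F)(F)F)[C@@H:2](C)[CH2:3][N:4]1C`, has a five-membered ring with one nitrogen in it. There the acetyl group stays on C6, the trifluoromethoxy group on C7 and the methyl group on C2. The path treated here passes through an endo transition state, with the acetyl carbonyl group s-cis to the reacting N4-C6 double bond. Endo and exo go by the alkene's methyl group here, and not by its ether group.

For the energies below, here the level is B3LYP-D3(BJ)/def2-SVP in the gas phase, energies are told in electronic energy and a barrier is measured from the complex of the two partners, save where something else is named. By bond order is meant the Wiberg bond order in the IAO basis.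

The atoms to look at along the path are C6 and C7, and C3 and C2; at 2% of the stretch of the path in which the bonds change, the electronic energy at B3LYP-D3(BJ)/def2-SVP in the gas phase is 2.8 kcal/mol above the complex of the two partners, with C6-C7 at 2.81 Å (bond order 0.05), C3-C2 at 2.82 Å (0.05).

Where does the transition state lie? The transition state comes at 41% of the stretch of the path in which the bonds change. What do C6-C7 and C3-C2 show at that place? At 41% of the stretch of the path in which the bonds change, the electronic energy at B3LYP-D3(BJ)/def2-SVP in the gas phase is 9.1 kcal/mol above the complex of the two partners, with C6-C7 at 2.45 Å (bond order 0.25), C3-C2 at 2.23 Å (0.35).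

How high is the barrier? The climb comes out as a barrier of 9.1 kcal/mol at B3LYP-D3(BJ)/def2-SVP in the gas phase, in electronic energy, above the complex of the two partners. Beside it stands a barrier of 11.8 kcal/mol at ωB97M-V/def2-TZVP//B3LYP-D3(BJ)/def2-SVP in the gas phase, in electronic energy, above the complex of the two partners.

How far have the bond changes come at the transition state? Judged by how far the bond changes have come at the transition state, 31% on average (under 40% early, over 60% late), the transition state is early; the per cent of the stretch says where it lies on the way, which is another measure. The path has a single stage.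

Then the view turns back to C6-C7 and C3-C2, where at 98% of the stretch of the path in which the bonds change, the electronic energy at B3LYP-D3(BJ)/def2-SVP in the gas phase is 28.7 kcal/mol below the complex of the two partners, with C6-C7 at 1.74 Å (bond order 0.86), C3-C2 at 1.57 Å (0.96). At 98% of that stretch the path is not yet at its end: the energy there lies 9.4 kcal/mol above the minimum at the product end of the path. The step has a reaction energy of -38.1 kcal/mol at B3LYP-D3(BJ)/def2-SVP in the gas phase, in electronic energy, between the minima at the two ends of the path. For steps of this kind the more reliable ωB97M-V/def2-TZVP puts the reaction energy about 9 kcal/mol lower than B3LYP-D3(BJ)/def2-SVP does, which would make it about -47 kcal/mol for this step.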